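`C1C[C:1](=[CH2:7])[C:5]1=[CH2:3].C1CC([CH:9]=[O:4])C1`

The group that varies in this series sits directly on a reacting atom. It is bonded to C9, the carbonyl carbon of the aldehyde, and O4 is the carbonyl oxygen on the other side of that carbon. The partner is the same each time: the diene `C=C1CCC1=C`, a four-membered ring with a methylene end on each of two neighbouring ring carbons. In the labelled form `C1C[C:1](=[CH2:7])[C:5]1=[CH2:3]` the two methylene ends are C3 and C7, and the ring carbons that bear them are C5 and C1. The two remaining ring carbons are plain methylene units, and the diene carries no further group. With the cyclobutyl aldehyde `O=CC1CCC1` as the example, the whole reaction is `C1C[C:1](=[CH2:7])[C:5]1=[CH2:3].C1CC([CH:9]=[O:4])C1>>C1CC([C@@H:9]2[CH2:3][C:5]3=[C:1](CC3)[CH2:7][O:4]2)C1`. The three other aldehydes are `O=Cc1ncco1`, the oxazol-2-yl member; `O=CC(F)F`, the difluoromethyl member; and `CCCC=O`, the propyl member.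

Two bonds form in every member, C3-C9 and C7-O4. C9-O4 drops to a single bond, C3-C5 and C1-C7 each drop to a single bond, and C5-C1 rises to a double bond. The reacting atoms C3, C5, C1, C7, O4 and C9 form a ring of six atoms at the transition state. In the drawn product `C1CC([C@@H:9]2[CH2:3][C:5]3=[C:1](CC3)[CH2:7][O:4]2)C1`, C3 and C7 are ring methylene units, O4 is the ring oxygen, and C9 carries the varied group and a hydrogen. The new six-membered ring shares C5 and C1 with the four-membered ring.

What differs lies on C9 alone, and the atom bonded to C9 is a carbon in all four members. The neighbours of that carbon are what separate the members as drawn. In the propyl member it starts an open chain of three carbons, and in the cyclobutyl member it is a ring carbon bonded to two further ring carbons. These two groups hold carbon and hydrogen alone. In the difluoromethyl member that carbon bears two fluorine atoms and one hydrogen. In the oxazol-2-yl member it belongs to a five-membered ring, stands between the ring nitrogen and the ring oxygen, and is double-bonded to the nitrogen. These two groups place heteroatoms directly on the carbon attached to C9, and the drawing thus divides the series into two pairs.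

The forecaster reasoned that the barrier would depend on how well each aldehyde accepted electron density at C9. It reasoned that the difluoromethyl group, as the strongest inductive acceptor of the four, would give the lowest barrier. The forecaster expected the oxazol-2-yl group to withdraw density as well. It thought that conjugation with the carbonyl would stabilise that aldehyde somewhat, so that this member would stand above the difluoromethyl member and below the two alkyl members. The forecaster judged that propyl and cyclobutyl would both donate density and raise the barrier. It thought that the cyclobutyl group would donate slightly more strongly and present a broader profile next to the forming bond, and that its member would stand highest, with the propyl member just below it.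

The structures by themselves leave open how high each barrier stands. The setting, unless another is named: electronic energy, ωB97M-V/def2-TZVP//B3LYP-D3(BJ)/def2-SVP, the gas phase, with a barrier measured from the separated molecules. The members are compared by their exo transition states, and the endo ones are left out. The blind forecast that the barriers would rise in the order the difluoromethyl member, the oxazol-2-yl member, the propyl member and the cyclobutyl member does not hold: in rising order of the barrier in electronic energy above the separated molecules at ωB97M-V/def2-TZVP//B3LYP-D3(BJ)/def2-SVP in the gas phase: the difluoromethyl member, 18.9 kcal/mol; the oxazol-2-yl member, 23.4 kcal/mol; the cyclobutyl member, 26.1 kcal/mol; the propyl member, 28.0 kcal/mol. The four values span a range of 9.1 kcal/mol between the lowest and the highest value of the barrier in electronic energy above the separated molecules at ωB97M-V/def2-TZVP//B3LYP-D3(BJ)/def2-SVP in the gas phase in the series. These are computed barriers of four aldehydes, and whatever is set beside them below is stated for these members alone.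

The reaction energy is the quantity to take up next, from the separate diene and aldehyde to the ring product. In rising order of the reaction energy in electronic energy between the separate, relaxed molecules of the two sides at ωB97M-V/def2-TZVP//B3LYP-D3(BJ)/def2-SVP in the gas phase: the difluoromethyl member, -30.3 kcal/mol; the oxazol-2-yl member, -24.7 kcal/mol, and the cyclobutyl member, -24.1 kcal/mol, about the same; the propyl member, -23.0 kcal/mol. Does the reaction energy go along with the barrier in these pairs? Among the four members, in every pair that differs in both, the lower barrier in electronic energy above the separated molecules at ωB97M-V/def2-TZVP//B3LYP-D3(BJ)/def2-SVP in the gas phase goes with the lower reaction energy between the separate, relaxed molecules of the two sides; in one further pair the barrier differs though the reaction energy does not. The transition states themselves come next.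

In the optimised structures, in rising order of the length of C3-C9 at the transition state: the difluoromethyl member, 2.04 Å, and the propyl member, 2.04 Å, and the cyclobutyl member, 2.05 Å, about the same; the oxazol-2-yl member, 2.11 Å. The other new bond, C7-O4, is the next distance to read off the same structures. In rising order of the length of C7-O4 at the transition state: the oxazol-2-yl member, 1.92 Å; the cyclobutyl member, 1.98 Å, and the propyl member, 2.00 Å, about the same; the difluoromethyl member, 2.06 Å. Does the C7-O4 distance at the transition state go along with the barrier? Among the four members, in three of the five pairs that differ in both, the lower barrier in electronic energy above the separated molecules at ωB97M-V/def2-TZVP//B3LYP-D3(BJ)/def2-SVP in the gas phase goes with the longer C7-O4 distance at the transition state, in the other two with the shorter: the two do not go one way together; in one further pair the barrier differs though that distance does not. Bond orders offer a second view of the same structures. By bond order is meant the Wiberg bond order in the IAO basis, at B3LYP-D3(BJ)/def2-SVP.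

Among the groups of carbon and hydrogen alone, C3-C9 has covered 49% of the way to its product bond order at the transition state of the cyclobutyl member, and C7-O4 has covered 40% of the way to its product bond order. In the other member of that pair, C3-C9 has covered 50% of the way to its product bond order at the transition state of the propyl member, and C7-O4 has covered 39% of the way to its product bond order. The five-membered ring with its nitrogen and oxygen comes next: C3-C9 has covered 46% of the way to its product bond order at the transition state of the oxazol-2-yl member, and C7-O4 has covered 45% of the way to its product bond order. With fluorine in the group, C3-C9 has covered 49% of the way to its product bond order at the transition state of the difluoromethyl member, and C7-O4 has covered 36% of the way to its product bond order. The transition state is central in all four members.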